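The fluoro member is `O=[C:9]=[CH:2]F.COc1ccccc1[CH:4]=[O:6]>>COc1ccccc1[C@H:4]1[C@H:2](F)[C:9](=O)[O:6]1`, and the chloro member is `O=[C:9]=[CH:2]Cl.COc1ccccc1[CH:4]=[O:6]>>COc1ccccc1[C@@H:4]1[C@@H:2](Cl)[C:9](=O)[O:6]1`. One class holds both reactions shown: taken from left to right as drawn, either one is a [2+2] cycloaddition of a ketene with a carbonyl compound to a beta-lactone.

Both the fluoro member and the chloro member take the same aldehyde, `COc1ccccc1[CH:4]=[O:6]`, and both close the same kind of ring. On the left-hand side, that aldehyde stands beside a ketene: `O=[C:9]=[CH:2]F` in the fluoro member, `O=[C:9]=[CH:2]Cl` in the chloro member. On the right-hand side of each stands a single molecule, `COc1ccccc1[C@H:4]1[C@H:2](F)[C:9](=O)[O:6]1` for the fluoro member and `COc1ccccc1[C@@H:4]1[C@@H:2](Cl)[C:9](=O)[O:6]1` for the chloro member, whose four-membered ring runs through C2, C9, O6 and C4. The right-hand side has two bonds that the left-hand side lacks, C2-C4 and C9-O6, and these two new bonds close the ring. What is gone is one bond from each of two double bonds: C2-C9 drops to a single bond, and C4-O6 drops to a single bond. The one group changed from member to member is the halogen: fluorine in the fluoro member, chlorine in the chloro member. On the left-hand side it sits on C2 of the ketene, and on the right-hand side it sits on C2 of the ring. On both sides it stands directly on an atom whose bonds change, and in the ring C4 and C9 are the neighbours of that atom.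

Structures are not part of the comparison: reactants and products are those optimised at B3LYP-D3(BJ)/def2-SVP for both levels; lower means more negative or less positive, and a lower member is named only where the two differ by more than 1.0 kcal/mol; for both members the reaction energy is taken between the separate, relaxed molecules of the two sides, right-hand side less left-hand side; only the level changes; the reaction energies stay electronic and in the gas phase. Taken at B3LYP-D3(BJ)/def2-SVP, the reaction energy is -41.5 kcal/mol in the fluoro member's case and -35.0 kcal/mol in the chloro member's: the fluoro member is lower in reaction energy by 6.5 kcal/mol. At B3LYP-D3(BJ)/def2-TZVP the reaction energy of the fluoro member is -36.1 kcal/mol and that of the chloro member -29.6 kcal/mol; the two differ by 6.5 kcal/mol, with the fluoro member the lower. The chloro member's reaction energy less the fluoro member's equals the energy of an exchange on paper, in which the chloro member's reaction runs forwards and the fluoro member's backwards. As the level changes, the fluoro member's reaction energy shifts by +5.4 kcal/mol, the chloro member's by +5.4 kcal/mol: the difference stays at +6.5 kcal/mol, the same to the tenth. From 357 reactions of this class 461 pairs were formed and counted: by size, reaction energies shift by 6.2 kcal/mol in the median and differences change by 0.4 kcal/mol; eight in ten differences change by no more than 1.1 kcal/mol; a lower member is named at B3LYP-D3(BJ)/def2-SVP in 393 pairs; at B3LYP-D3(BJ)/def2-TZVP that member stays lower in 382, gives way in none, and the call is too close in 11; this pair is one of the pairs counted for the class. If a pair is a new one of this class, no correction is applied: the difference at B3LYP-D3(BJ)/def2-SVP is taken over at B3LYP-D3(BJ)/def2-TZVP, and eight times out of ten that misses by 1.1 kcal/mol or less; of the 393 ranked pairs the ranking survives in 382; single reaction energies are shifted at least twice as much, 6.2 kcal/mol against 0.4 kcal/mol in the median; whether either level is right in itself, these counts do not say. The rule holds exactly here: the difference is the same to the tenth at both settings; the ranking is the same both times: the fluoro member lies lower at B3LYP-D3(BJ)/def2-SVP and at B3LYP-D3(BJ)/def2-TZVP.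

How often such an estimate holds was counted on some computed cases of the class; for further cases it may hold less often.

With the geometries unchanged, a better level, ωB97M-V/def2-TZVP, gives reaction energies of -43.9 kcal/mol for the fluoro member and -37.1 kcal/mol for the chloro member.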